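`N#CC[S@:9]([S:1][CH3:4])=[O:3]>>[CH2:4]=[S:1].N#CC[S:9][OH:3]`

`COc1ccccc1[S@@:9](=[O:3])[S:1][CH3:4]>>COc1ccccc1[S:9][OH:3].[S:1]=[CH2:4]`

Read from left to right, both reactions drawn here are of one class: each is a syn elimination of a thiosulfinate over five centres, giving a thiocarbonyl compound and a sulfenic acid.

One group is changed between the two structures: the group on S9 is cyanomethyl in the cyanomethyl member and 2-methoxyphenyl in the 2-methoxyphenyl member. That group sits directly on S9, one of the reacting atoms. In the cyanomethyl member a methylene carbon stands between S9 and the cyano group. In the 2-methoxyphenyl member S9 is attached to a carbon of a benzene ring, and the methoxy group stands on the neighbouring ring carbon. The rest of the drawing is common to both molecules: S9 carries the oxygen O3 and is joined to a second sulfur, S1, and S1 carries a methyl group with carbon C4, one of whose hydrogens is named H4. In both reactions H4-C4 breaks, H4-O3 forms and S1-S9 breaks. C4-S1 rises to a double bond, and S9-O3 drops to a single bond. At the transition state the reacting atoms form a ring of five atoms. The products of each reaction are thioformaldehyde, made of C4 and S1, and a sulfenic acid in which S9 keeps the changed group and bears the hydroxyl group of O3 and the former H4.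

Which barrier is the lower is said only for gaps over 1.0 kcal/mol; electronic energy and the level B3LYP-D3(BJ)/def2-SVP apply to every barrier here; no structure is optimised anew in the solvent model: the geometries are the gas-phase ones; for either member a barrier is the height above the reactant at its lowest located minimum. In the gas phase the barrier is 18.9 kcal/mol for the cyanomethyl member and 17.6 kcal/mol for the 2-methoxyphenyl member; between the two lies a gap of 1.3 kcal/mol, the 2-methoxyphenyl member being the lower. In a conductor-like polarizable continuum model of toluene the calculation gives 19.4 kcal/mol for the cyanomethyl member and 18.3 kcal/mol for the 2-methoxyphenyl member; the 2-methoxyphenyl member's is the lower by 1.1 kcal/mol. Going from the gas phase to the conductor-like model of toluene, the barrier of the cyanomethyl member moves by +0.5 kcal/mol, that of the 2-methoxyphenyl member by +0.7 kcal/mol; the gap between the two, counted as the 2-methoxyphenyl member's barrier less the cyanomethyl member's, changes from -1.3 kcal/mol to -1.1 kcal/mol, by 0.2 kcal/mol. With 64 pairs of 51 reactions of this class counted, by size, the median move is 0.5 kcal/mol for a barrier and 0.2 kcal/mol for a gap, and eight gaps of ten move by 0.4 kcal/mol or less; counted over the 32 pairs whose gap is called in the gas phase: the same order in the conductor-like model of toluene in 28, the other order in none, too close to call in 4; the count takes in this pair too. When a further pair of the class is taken up, the gap in the gas phase carries over to the conductor-like model of toluene as it is, within 0.4 kcal/mol in eight cases of ten; the barriers themselves move at least twice as far: 0.5 kcal/mol in the median against 0.2 kcal/mol; these numbers leave aside how near the continuum model comes to the truth. Worked on this pair: a move of 0.2 kcal/mol, within the allowance of 0.4 kcal/mol; and the order stands: the lower barrier is the 2-methoxyphenyl member's in the gas phase and in the conductor-like model of toluene.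

How often such an estimate holds was counted on some computed cases of the class; for further cases it may hold less often.

Oxidised sulfur needs a larger basis than def2-SVP. B3LYP-D3(BJ)/def2-SVP puts the gas-phase barriers too low: on the same geometries ωB97M-V/def2-TZVP gives 29.5 kcal/mol for the cyanomethyl member and 28.5 kcal/mol for the 2-methoxyphenyl member.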